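`[RhH2+:6]<-1(<-[P:8](C)(C)C)(<-[CH:2](=[CH2:7]1)C/[N:5]=C/N1CCC(C(c2ccccc2)c2ccccc2)CC1)(<-[P:3](C)(C)C)<-[OH:1]C`

A: On both sides of the step, Rh6 keeps P3, P8, the methanol and its second hydride, and the chain with its piperidine ring and diphenylmethyl group stays whole.

B: Here is the step. `[RhH2+:6]<-1(<-[P:8](C)(C)C)(<-[CH:2](=[CH2:7]1)C/[N:5]=C/N1CCC(C(c2ccccc2)c2ccccc2)CC1)(<-[P:3](C)(C)C)<-[OH:1]C>>[RhH+:6](<-[P:3](C)(C)C)(<-[OH:1]C)([C@@H:2]([CH3:7])C/[N:5]=C/N1CCC(CC1)C(c1ccccc1)c1ccccc1)<-[P:8](C)(C)C`

A: What sits on the metal?

B: In the starting complex Rh6 holds two trimethylphosphine ligands and methanol. Rh6 also holds H6 and the unnamed hydride, and the terminal alkene C2-C7 lies side-on against it. C2 bears a methylene group that leads to N5, and N5 is double-bonded to a carbon carrying the piperidine nitrogen. The whole bears one positive charge in all, and the counterion was left out.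

A: And what happens?

B: The change drawn is an insertion of an alkene into one rhodium-hydrogen bond of a cationic dihydride. C7-H6 forms, and Rh6-H6 and Rh6-C7 pass into an agostic contact. C2 stays on Rh6 as the alkyl carbon, and C7 ends as a terminal methyl group. The alkene starts lined up with the bond from Rh6 to H6, so no turn is in the barrier. OrbMol v2 (a neural network potential) yielded geometries and energies.

A: The forecaster saw the drawing, the type of step and a note on the start, and no number. It took the hydride on a cationic rhodium centre as fairly electrophilic yet pushed toward the alkene by the strong donors around it, and it judged that only a small rotation and slip of the alkene was needed as C7 left the metal and C2 tightened into a true sigma bond. It reckoned that the electron-rich phosphines would feed the alkene and add a little cost, and that the bulky chain on the secondary alkyl carbon C2 would add a little strain, leaving a modest barrier. It saw the product as an electron-deficient centre that could recover through a contact from the new methyl group, or from N5 or the methanol, contacts that gas-phase cations reward. It weighed a strong carbon-hydrogen bond and a metal-alkyl bond against a metal-hydrogen bond and the alkene's pi bond, and it settled on a mild release of energy. At the transition state it pictured an early, three-centre geometry with the hydride still substantially held, its bond to the metal only stretched.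

B: OrbMol v2 imitates ωB97M-V/def2-TZVPD, and a small network taught at this level on like steps corrected the electronic energies.

A: Zero-point energy is missing from the electronic energies, while a hydrogen moves in this step.

B: The scale is gas-phase electronic energy, from the starting minimum. The step has a 2.0 kcal/mol barrier. The barrier is that of a single initial conformer.

A: For the barrier the forecast was 8.0 kcal/mol, 6.0 kcal/mol too high.

B: The profile also holds 6.6 kcal/mol for the reverse step. Counted from the start, the final form is 4.6 kcal/mol lower. The guess for the end minus the start, -5.0 kcal/mol, ended up 0.4 kcal/mol too low. In one direction, forward or back, the barrier is near the error of the method.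

A: What does H6 do on its way across?

B: Rh6-H6 stands at 1.61 Å at the transition state, against 1.57 Å in the reactant form and 1.85 Å in the product form. On Rh6-H6 at the saddle the forecaster said 1.70 Å, which is 0.09 Å too long. No length is given for C7-H6 at the transition state, where the method is less certain. In the product form C7-H6 is 1.18 Å.

A: And the carbons?

B: At the saddle point Rh6-C7 comes to 2.24 Å; it is 2.28 Å in the reactant form and 2.32 Å in the product form. Rh6-C2 is 2.18 Å at the saddle point and 2.08 Å in the product form. C2-C7 goes from 1.37 Å in the reactant form to 1.42 Å in the transition state and to 1.50 Å in the product form. In the reactant form the angle Rh6-H6-C7 is 74°, at the saddle point about 90°, in the product form 97°. Though it is not drawn, at the end H6 and C7 are still held by Rh6, an agostic contact.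

A: What do the phosphines do?

B: In the reactant form Rh6-P8 is 2.39 Å, at the transition state 2.35 Å, in the product form 2.24 Å. In the reactant form Rh6-P3 is 2.27 Å, at the transition state 2.31 Å, in the product form 2.37 Å.

A: And the methanol?

B: The contact H1···N5 keeps the value 1.6 Å from start to end. Forms with the ligands rearranged were not computed.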